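In the nitrile ylide `C[C:5]#[N+:8][CH2-:9]`, a methyl group sits on C5, and C5 is triply bonded to N8, which carries a formal positive charge. N8 is joined to C9, a methylene end with a formal negative charge. In the alkyne `C[C:7]#[C:1]c1cccnc1`, C7 carries a methyl group and C1 carries a pyridine ring, attached through a ring carbon with one further ring carbon between it and the ring nitrogen. Neither alkyne carbon bears a hydrogen. The whole step is `C[C:5]#[N+:8][CH2-:9].C[C:7]#[C:1]c1cccnc1>>C[C:5]1=[N:8][CH2:9][C:1](c2cccnc2)=[C:7]1C`. As drawn, from left to right, this step is a 1,3-dipolar cycloaddition of a nitrile ylide to an alkyne. The product `C[C:5]1=[N:8][CH2:9][C:1](c2cccnc2)=[C:7]1C` is one neutral molecule with no formal charges, built around a five-membered ring that holds one nitrogen, N8, and four carbons. Two bonds are new on the product side: C5-C7 joins the nitrile carbon of the ylide to the methyl-bearing alkyne carbon, and C9-C1 joins the methylene end to the pyridine-bearing alkyne carbon. No bond is gone outright. The triple bond C7-C1 stands as a double bond in the product, and the carbon-nitrogen triple bond of the ylide stands as a double bond as well. C9, with its two hydrogens, is the one ring atom that carries no double bond. Reaction energies are differences between the separate, relaxed molecules of the two sides; one set of geometries, optimised at B3LYP-D3(BJ)/def2-SVP, serves both levels; electronic energies in the gas phase are used throughout. This step's reaction energy reads -81.9 kcal/mol at B3LYP/def2-SVP and -90.7 kcal/mol at B3LYP-D3(BJ)/def2-SVP: a shift of -8.8 kcal/mol. Among the 296 steps counted for this class, the same change of level shifts the reaction energy by -7.3 kcal/mol in the median, by -9.4 kcal/mol to -5.8 kcal/mol in eight of ten; among those counted, this step lies inside that span. Given a further step of the class, the estimate of the reaction energy at B3LYP-D3(BJ)/def2-SVP is the value at B3LYP/def2-SVP less 7.3 kcal/mol, with a margin of 2.1 kcal/mol, as far as that span reaches from the median; that margin is on the change of level alone. For this step the rule yields -81.9 kcal/mol less 7.3 kcal/mol, that is -89.2 kcal/mol, where B3LYP-D3(BJ)/def2-SVP gives -90.7 kcal/mol, 1.5 kcal/mol away, inside the margin.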